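What does the step `C1CC1[C@@H:5]1O[CH2:9][CH:6]=[CH:7]1>>C1CC1[c:5]1o[cH:9][cH:6][cH:7]1.[H][H]` do to H5-H9, H5-C5 and C9-H9, the bonds to be made and broken, and to the ring around them?

The step drawn here, read from left to right, is a loss of dihydrogen from a five-membered ring (a 1,4-elimination across the ring).

H5-H9 forms, while H5-C5 and C9-H9 break: one new bond joins two hydrogens, and two carbon-hydrogen bonds are lost. The reactant is a dihydrofuran, a five-membered ring made of the oxygen atom and the four carbons C5, C7, C6 and C9, named here in their sequence round the ring. C5 and C9 are the two ring carbons bonded to the oxygen. C6 and C7 lie between them and carry the one ring double bond of the reactant, C7-C6. C5 bears H5 and a cyclopropyl group. Its four neighbours are H5, a cyclopropyl carbon, the ring oxygen and C7, all different, and it is a stereocentre as drawn. C9 bears two hydrogens: H9, and one that carries no label and stays on C9. C6 and C7 bear one hydrogen each, and these two take no part in the change as drawn. H5 and H9 sit on the two carbons on either side of the oxygen.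

The organic product is a furan. C5-C7 rises to a double bond, C6-C9 rises to a double bond, and C7-C6 drops to a single bond. C5 now bears the cyclopropyl group and no hydrogen, and C9 bears its one unnamed hydrogen. The stereocentre at C5 is gone. The second product is dihydrogen, made of H5 and H9.

Counted from the reactant at its lowest located minimum: electronic energies, gas phase, geometries from B3LYP-D3(BJ)/def2-SVP throughout. At B3LYP/def2-SVP this step's barrier is 51.3 kcal/mol, at B3LYP-D3(BJ)/def2-SVP 50.5 kcal/mol: a move by -0.8 kcal/mol. That move has a median of -1.5 kcal/mol in its class (149 steps computed alike) and runs from -2.1 kcal/mol to -0.9 kcal/mol in eight of ten: this step lies over the upper end of that span. What to allow for on a next step of this class computed alike: 0.6 kcal/mol around the barrier at B3LYP/def2-SVP with the class's median added, as in eight of ten or more of these steps. For this step the sum did not come within the allowance: 49.8 kcal/mol, 0.7 kcal/mol from its barrier at B3LYP-D3(BJ)/def2-SVP.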